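`COC/[N:8]=[CH:9]/[C:6]1=[C:5]([CH3:2])CCCC1`

C2 is a methyl carbon on the ring atom C5. C5 is double-bonded to C6, and C6 carries the imine carbon C9. C9 is double-bonded to N8, which bears the methoxymethyl group. The carbon ring has six members.

Which bonds change? The step as drawn is `COC/[N:8]=[CH:9]/[C:6]1=[C:5]([CH3:2])CCCC1>>COC[NH:8]/[CH:9]=[C:6]1/CCCC[C:5]1=[CH2:2]`. H2 moves from one end of the chain to the other: H2-N8 forms and H2-C2 breaks. Along the chain, C2-C5 and C6-C9 rise to double bonds, while C5-C6 and C9-N8 drop to single bonds.

As drawn, from left to right, this step is a [1,5] sigmatropic shift of hydrogen from a methyl group, cis to the imine carbon and facing the lone pair of nitrogen, to the nitrogen of a 1-azadiene, giving a dienamine.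

How high should the climb be? The forecaster reasoned that H2 must bridge two atoms set apart in the conjugated frame. The forecaster thought that this bridging would cost energy. The lone pair of N8 and the polar imine should ease the transfer somewhat. The ring alkene should hold the chain in a favourable disposition.

And where should the step end? The forecaster reasoned that the reactant would gain from its conjugated imine and alkene and from its tetrasubstituted ring alkene. The product would trade the carbon-nitrogen double bond for a carbon-carbon double bond with enamine conjugation. Its exocyclic methylene would be less stable than the ring alkene. The product should therefore lie above the reactant.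

What comes out for the climb? Unless the sentence names something else, read every energy as electronic energy at ωB97M-V/def2-TZVP on geometries from B3LYP-D3(BJ)/def2-SVP in the gas phase and every barrier as measured from the reactant at its lowest located minimum. The calculation gives a barrier that comes to 32.1 kcal/mol in electronic energy above the reactant at its lowest located minimum at ωB97M-V/def2-TZVP//B3LYP-D3(BJ)/def2-SVP in the gas phase. The blind forecast of 33.0 kcal/mol for the barrier in electronic energy above the reactant at its lowest located minimum at ωB97M-V/def2-TZVP//B3LYP-D3(BJ)/def2-SVP in the gas phase came out 0.9 kcal/mol too high, which counts as a hit.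

What happens to that figure when the kind of energy changes? Zero-point energy comes in with a barrier that comes to 29.5 kcal/mol in electronic energy with zero-point energy above the reactant at its lowest located minimum at ωB97M-V/def2-TZVP//B3LYP-D3(BJ)/def2-SVP in the gas phase. Enthalpy brings a barrier that comes to 28.7 kcal/mol in enthalpy above the reactant at its lowest located minimum at ωB97M-V/def2-TZVP//B3LYP-D3(BJ)/def2-SVP in the gas phase.

The free energy of activation is the gap in Gibbs free energy between the saddle point and the reactant, the quantity that enters a rate. The harmonic treatment shows a barrier that comes to 30.3 kcal/mol in free energy (harmonic, 1 atm) above the reactant at its lowest located minimum at ωB97M-V/def2-TZVP//B3LYP-D3(BJ)/def2-SVP in the gas phase. A change of standard state brings a barrier that comes to 30.3 kcal/mol in free energy (harmonic, 1 M) above the reactant at its lowest located minimum at ωB97M-V/def2-TZVP//B3LYP-D3(BJ)/def2-SVP in the gas phase. The treatment of the low modes brings a barrier that comes to 30.3 kcal/mol in free energy (low modes after Grimme, 1 atm) above the reactant at its lowest located minimum at ωB97M-V/def2-TZVP//B3LYP-D3(BJ)/def2-SVP in the gas phase. With both changes the calculation has a barrier that comes to 30.3 kcal/mol in free energy (low modes after Grimme, 1 M) above the reactant at its lowest located minimum at ωB97M-V/def2-TZVP//B3LYP-D3(BJ)/def2-SVP in the gas phase.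

From where is the count taken? Every figure so far starts from the reactant at its lowest located minimum. The path has a starting point of its own, and that zero yields a barrier that comes to 29.1 kcal/mol in electronic energy above the minimum at the reactant end of the path at ωB97M-V/def2-TZVP//B3LYP-D3(BJ)/def2-SVP in the gas phase.

Where does the step lead? The step carries a reaction energy of 3.6 kcal/mol in electronic energy between the reactant and the product, each at its lowest located minimum at ωB97M-V/def2-TZVP//B3LYP-D3(BJ)/def2-SVP in the gas phase. The blind forecast of 6.0 kcal/mol for the reaction energy in electronic energy between the reactant and the product, each at its lowest located minimum at ωB97M-V/def2-TZVP//B3LYP-D3(BJ)/def2-SVP in the gas phase came out 2.4 kcal/mol too high. The path spans a reaction energy of 0.7 kcal/mol in electronic energy between the minima at the two ends of the path at ωB97M-V/def2-TZVP//B3LYP-D3(BJ)/def2-SVP in the gas phase. The step also shows a reaction energy of 0.8 kcal/mol in electronic energy between the minima at the two ends of the path at B3LYP-D3(BJ)/def2-SVP in the gas phase.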